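The ring of atoms in which the bonds change is assembled from the two molecules of `C=C[C:9]#[N+:3][O-:1].O=C1C=CC(=O)N1C[CH:6]=[CH2:2]>>C=C[C:9]1=[N:3][O:1][CH2:2][C@H:6]1CN1C(=O)C=CC1=O`: at the saddle point, C9, N3 and O1 of one molecule and C6 and C2 of the other form a ring of five atoms. One molecule, `C=C[C:9]#[N+:3][O-:1]`, is a nitrile oxide: C9 carries a vinyl group and is triply bonded to N3, N3 bears a formal positive charge, and O1, singly bonded to N3, bears a formal negative charge. The other, `[CH2:2]=[CH:6]CN1C(=O)C=CC1=O`, holds two carbon-carbon double bonds. One stands inside the five-membered imide ring and has no labelled atom. The second is the terminal alkene of the allyl group on the imide nitrogen: C2 is its methylene end, and C6 is the inner carbon, joined through a methylene group to that nitrogen.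

Reading the labels across the arrow gives the connections of `C=C[C:9]1=[N:3][O:1][CH2:2][C@H:6]1CN1C(=O)C=CC1=O`. C9 is bonded to C6 and O1 to C2, so a five-membered ring closes, running C9, N3, O1, C2, C6 and back to C9. Two bonds form in this step, C9-C6 and O1-C2. C9-N3 drops to a double bond, and C6-C2 drops to a single bond. N3-O1 is drawn as a single bond on both sides of the arrow. The formal charges on N3 and O1 are absent from the drawn product. Oxygen ends on the methylene end of the alkene, and the methylene group leading to the imide nitrogen stands on C6, next to C9 in the ring. C6 is a stereocentre in the product, drawn with one configuration. The vinyl group stays on C9 with its double bond intact, and the imide ring passes through the step unchanged.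

Each number in a solvent rests on single points at the gas-phase geometries, in electronic energy at B3LYP-D3(BJ)/def2-SVP, and is set against the gas phase; the barrier is counted from the complex of the two partners; up to 0.5 kcal/mol counts as about the same. For this ring closure the calculation finds a barrier of 17.1 kcal/mol in the gas phase. With the conductor-like model, acetonitrile lowers the barrier by 0.8 kcal/mol; toluene lowers it by 0.4 kcal/mol: the second counts as about the same as in the gas phase. With SMD, acetonitrile lowers the barrier by 0.7 kcal/mol; toluene raises it by 0.2 kcal/mol: the second counts as about the same as in the gas phase. Between the conductor-like model and SMD the barrier differs most for toluene: by 0.6 kcal/mol, SMD's being the higher. Charges are IAO charges. The labelled atoms are C9, N3 and O1 of the nitrile oxide and C6 and C2 of the allyl group, and the bonds that change at them are C9-C6 and O1-C2, which form, C9-N3, which drops to a double bond, and C6-C2, which drops to a single bond. Signs aside, the labelled atoms bear 0.16 e less charge at the transition state than at the reactant end of the path. Take 100 steps computed alike whose labelled atoms bear over 0.10 e less charge, signs aside, at the transition state: acetonitrile in the conductor-like model lowers the barrier in 31 of them, leaves it about the same in 36 and raises it in 33; this step is among the 31 with the lower barrier; in SMD acetonitrile lowers this step's barrier.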